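What can be read off the drawing before any number is asked for? The reactant is `C=[C:3]([C:2]#N)[C:5](C)=[C:8](N)N`. C3 carries a terminal methylene group through a double bond, the cyano group through C2, and a single bond to C5. C5 carries a methyl group and is doubly bonded to C8, which bears two amino groups. The product is `C=[C:3]=[C:5](C)[C:8](N)(N)[C:2]#N`. The cyano carbon has moved: C3-C2 breaks and C8-C2 forms. C5-C3 rises to a double bond, so the methylene carbon, C3 and C5 become an allene. C8-C5 drops to a single bond, and C8 ends with four single bonds. The reacting atoms C2, C3, C5 and C8 form a ring of four atoms at the transition state.

What would one make of this without a calculation? The forecaster reasoned that the two amino groups on C8 should help that carbon bear positive character. It thought that the cyano group could tolerate negative charge as it leaves C3. From this polarisation the forecaster expected C3-C2 to loosen before C8-C2 closes. The forecaster argued that the amino groups would ease the shift, but it expected a cost from distortion and from lost conjugation. It also judged that the product would not lie strongly below the reactant. With breaking under way and forming only in part, the saddle point was expected to sit midway. The path was expected to run smoothly through one saddle point in a single stage.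

A sceptic needs conventions before figures. On the energies, what follows is electronic energy at B3LYP-D3(BJ)/def2-SVP in the gas phase wherever nothing else is named, with each barrier counted from the minimum at the reactant end of the path. On the bonds, by bond order is meant the Wiberg bond order in the IAO basis.

How high is the climb? The path has a barrier in electronic energy above the minimum at the reactant end of the path at B3LYP-D3(BJ)/def2-SVP in the gas phase that comes to 76.8 kcal/mol. Does a second level say something else? Beside it stands a barrier in electronic energy above the minimum at the reactant end of the path at ωB97M-V/def2-TZVP//B3LYP-D3(BJ)/def2-SVP in the gas phase that comes to 77.6 kcal/mol. The blind forecast of 28.0 kcal/mol for the barrier in electronic energy above the minimum at the reactant end of the path at B3LYP-D3(BJ)/def2-SVP in the gas phase came out 48.8 kcal/mol too low.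

Where does the cyano carbon stand at the top, between the carbon it leaves and the carbon it seeks? In the calculation, at 42% of the stretch of the path in which the bonds change the electronic energy at B3LYP-D3(BJ)/def2-SVP in the gas phase is 76.8 kcal/mol above the minimum at the reactant end of the path, with C8-C2 at 2.09 Å (bond order 0.34), C3-C2 at 1.91 Å (0.48). As to the place of the saddle point, the blind forecast that the transition state would be central holds: judged by how far the bond changes have come, the transition state is central.

What remains to be checked is how the two bonds to C2 share the stretch. For the bond to C3, C3-C2 is half changed at 38% of the stretch of the path in which the bonds change. For the bond to C8, C8-C2 is half changed at 55% of that stretch. Concerning the sequence, the blind forecast that C3-C2 would change before C8-C2 along the path has the numbers leaning in its favour: they put C3-C2 ahead, though not by enough on every measure for a firm call.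

The next thing to look at is the descent, with the same two distances to C2 and the energy that is still stored in the molecule. On the product side, at 74% of the stretch of the path in which the bonds change the electronic energy at B3LYP-D3(BJ)/def2-SVP in the gas phase is 60.2 kcal/mol above the minimum at the reactant end of the path, with C8-C2 at 1.84 Å (bond order 0.69), C3-C2 at 2.25 Å (0.10).

Is there any second event hidden along the way? On the number of stages, the blind forecast that the path would run in one stage holds: the path has a single stage.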